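The bonds to be made in `CC(=O)[N-:1][N+:6](C)=[CH2:2].Br[C:5]#[CH:3]>>CC(=O)[N:1]1[N:6](C)[CH2:2][CH:3]=[C:5]1Br` are C2-C3 and N1-C5, and the bonds to be reduced in order are C2-N6 and C3-C5. The step drawn here, read from left to right, is a 1,3-dipolar cycloaddition of an azomethine imine to an alkyne. The azomethine imine is neutral overall and has its two formal charges on adjacent nitrogen atoms. N1 carries the formal negative charge and bears an acetyl group, attached through its carbonyl carbon. N6 carries the formal positive charge and bears a methyl group; it is joined to N1 by a single bond and to the methylene carbon C2 by a double bond. The partner is bromoethyne: C3 and C5 are joined by a triple bond, C3 bears one hydrogen atom, and C5 bears the bromine atom. The pairing of the atoms is fixed by the drawing: the methylene end C2 bonds to the hydrogen-bearing C3, and N1 bonds to the bromine-bearing C5. C2-N6 drops to a single bond. C3-C5 drops from a triple bond to a double bond. Nothing comes apart in this change: every atom of the two molecules ends up in one product. The acetyl group, the methyl group and the bromine atom stay on the atoms that bore them. The new five-membered ring of N1, N6, C2, C3 and C5 is neutral at every atom as drawn, and its double bond C3-C5 has hydrogen on C3 and bromine on C5. On geometries from B3LYP-D3(BJ)/def2-SVP throughout: electronic energies in the gas phase, with barriers from the separated molecules. 14.1 kcal/mol at M06-2X/def2-TZVP, 13.4 kcal/mol at ωB97M-V/def2-TZVP: this step's barrier moves by -0.7 kcal/mol between the two. Eight of ten of the 53 steps of its class computed alike show a move between -1.3 kcal/mol and -0.4 kcal/mol, with a median of -0.8 kcal/mol: this step lies inside that span. What to allow for on a next step of this class computed alike: 0.5 kcal/mol around the barrier at M06-2X/def2-TZVP with the class's median added, as in eight of ten or more of these steps. This step's own sum, 13.3 kcal/mol, misses its barrier at ωB97M-V/def2-TZVP by 0.1 kcal/mol: within the allowance.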